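On the left of the reaction `C[C:5](=[O:2])[N-:7][N+:1]#[C:8]c1ccco1>>C[c:5]1[o:2][c:8](-c2ccco2)[n:1][n:7]1`, a methyl group is bonded to C5, and a furan ring is bonded to C8 through the ring carbon next to the furan oxygen. As drawn, from left to right, this step is a ring closure of an N-acyl nitrile imine to a 1,3,4-oxadiazole. Apart from its furan ring, the reactant `C[C:5](=[O:2])[N-:7][N+:1]#[C:8]c1ccco1` is an open chain. Reading along that chain from the methyl group, C5 carries a double bond to O2 and a single bond to N7. N7 bears the formal negative charge and is singly bonded to N1, which bears the formal positive charge and is triply bonded to C8. C5, O2 and the methyl group make up an acetyl group on N7, and the furan ring is the one substituent on C8. N7 carries no hydrogen, and C8 has two neighbours, N1 and the furan carbon. O2 and C8 are the two ends of a chain of five atoms: O2, C5, N7, N1, C8. The new bond, C8-O2, joins the ends of that chain. It is the one bond that forms in this step, and no bond breaks as drawn. Three bonds within the chain change their drawn order. C5-O2 drops to a single bond. N7-C5 rises to a double bond. C8-N1, triple in the reactant, is a double bond in the product. The bond between the two nitrogens is single on both sides of the arrow. The product `C[c:5]1[n:7][n:1][c:8](-c2ccco2)[o:2]1` carries no formal charges, and what is new in it is a five-membered ring with O2 between C5 and C8, where C5 bears the methyl group and C8 bears the furan ring. B3LYP-D3(BJ)/def2-SVP for energies, geometries and harmonic frequencies alike, an ideal gas at 298.15 K and 1 atm; in this class one molecule passes through the saddle point, and barriers count from the reactant at its lowest located minimum. Added here are the changes in zero-point energy and thermal enthalpy and the entropy term, which is minus the temperature times the change in entropy. In electronic energy 5.7 kcal/mol, in free energy 6.9 kcal/mol: this reaction's correction comes to +1.2 kcal/mol. One molecule keeps its translation and nearly all its rotation: the entropy term alone comes to +2.2 kcal/mol. 97 reactions counted for the class: a median correction of +0.8 kcal/mol, four in five between +0.4 kcal/mol and +1.4 kcal/mol; here it lies inside that range. What to try on a further reaction of the class: add 0.8 kcal/mol, allow a margin of 0.6 kcal/mol; at least four cases in five stayed inside that. Here: 6.5 kcal/mol by the sum, 6.9 kcal/mol by the calculation: 0.4 kcal/mol apart, inside the margin.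

How often such an estimate holds was counted on some computed cases of the class; for further cases it may hold less often.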